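At the reactant end of the path, before any bond has started to change, there are two separate molecules: the diazo compound `COc1ccc([CH:1]=[N+:8]=[N-:5])cc1` and the alkyne propyne, `C[C:6]#[CH:4]`. The whole change, with its labels, is drawn as `COc1ccc([CH:1]=[N+:8]=[N-:5])cc1.C[C:6]#[CH:4]>>COc1ccc([C@H:1]2[N:8]=[N:5][CH:4]=[C:6]2C)cc1`. The step drawn here, read from left to right, is a 1,3-dipolar cycloaddition of a diazo compound to an alkyne.

The diazo compound holds its reacting atoms in a chain of three. C1 is doubly bonded to N8, and N8 is doubly bonded to N5. The drawing places a formal positive charge on N8 and a formal negative charge on N5. The two ends of the chain are C1 and N5. C1 bears one hydrogen and a benzene ring, and that ring carries a methoxy group para to C1. The carbon end of the chain is therefore attached directly to the ring, while N5 has no substituent at all. Propyne brings the triple bond C6-C4, and its two carbons differ as drawn: C4 carries one hydrogen, and C6 carries a methyl group.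

Two bonds form. C1-C6 joins the carbon end of the chain to the alkyne carbon that bears the methyl group. N5-C4 joins the nitrogen end of the chain to the alkyne carbon that bears the hydrogen. No bond between the reacting atoms is marked as breaking. Instead, C1-N8 drops to a single bond and C6-C4 drops to a double bond. N8-N5 is drawn as a double bond in the reactant and in the product alike.

The product is a single molecule with a five-membered ring made of C1, N8, N5, C4 and C6, and the formal charges of the diazo group are gone from the drawing. In that ring, the carbon bearing the methyl group stands directly next to the carbon bearing the methoxy-substituted benzene ring. C4 keeps its hydrogen, and the methoxy group is untouched. C1 now carries four different groups, namely its hydrogen, the benzene ring, N8 and C6, and the product is drawn with a defined configuration there.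

Between these two ends lies the saddle point, where C1, N8, N5, C4 and C6 form a ring of five atoms.

Counted from the complex of the two partners, the energies are electronic, at B3LYP-D3(BJ)/def2-SVP in the gas phase; how far a bond has come is measured by the share made of its change in Wiberg bond order from end to end of the path. 19.7 kcal/mol is the barrier, -43.5 kcal/mol the reaction energy. The saddle point in numbers: C1-C6 2.28 Å (bond order 0.29) and N5-C4 2.24 Å (bond order 0.29). 27%: so far, on the mean, the two forming bonds have come at the saddle point; over 233 steps of the class, computed alike, the median is 27%, and the middle eight tenths run from 23% to 30%: this step lies inside that span. Cut in two at their median reaction energy, -44.0 kcal/mol, these steps part so: the more downhill half has its saddle points at a median of 25%, the other half at 28%: in this class the bonds have come less far at the saddle points of the more downhill steps; this step is of the less downhill half. Beside two other classes computed alike, from the most downhill on, each with its median reaction energy and the median of how far the bonds have come at its saddle points: this step's own class, 233 steps: -44.0 kcal/mol, 27%; 97 steps of the kind a transfer of two hydrogens from an amine borane to a carbonyl group: -15.3 kcal/mol, 38%; 333 steps of the kind a cheletropic loss of carbon monoxide from a cyclic ketone to a diene: +28.4 kcal/mol, 58%. In this step's class the bonds have come within 4 points of the class's median in eight of ten or more of the steps: so much to allow for on a next step of the class; less far the more downhill that next step is.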